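Three bonds are at stake in `CC(=O)OC[C:7]1([N+:1](=[O:4])[O-:3])CCC[CH2:5]1>>CC(=O)OC[C:7]1=[CH:5]CCC1.[N:1](=[O:4])[OH:3]`: H5-O3 forms, while H5-C5 and C7-N1 break. The step drawn here, read from left to right, is a five-centre loss of nitrous acid from a nitroalkane.

The reactant holds a five-membered carbon ring. C7 carries the nitro group and also a methylene arm that ends in the ester group. C5, its ring neighbour, carries H5, and O3 is one of the two nitro oxygens. C5-C7 rises to a double bond in the ring of the product, and the nitro group leaves as nitrous acid, with the former H5 now on O3. Does H5 travel in the same motion that takes N1 off C7? How stretched are the three bonds at the top of the path, and how far has each come? What does the climb cost, and where does the step end?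

The path has a single stage, and it crosses a saddle point with a single imaginary frequency of 1346i cm-1. Which atoms carry that motion? H5-O3 makes up 50% of the stretching of the three forming and breaking bonds in the imaginary mode, H5-C5 makes up 50% of the stretching of the three forming and breaking bonds in the imaginary mode and C7-N1 makes up 0% of the stretching of the three forming and breaking bonds in the imaginary mode.

The two breaking bonds begin with H5-C5 measuring 1.10 Å at the reactant end of the path and C7-N1 measuring 1.53 Å. The saddle point has lengths of 1.28 Å for H5-O3 and 1.36 Å for H5-C5 and 2.28 Å for C7-N1 at the transition state.

How far do those distances take each bond? Bond orders are Wiberg bond orders in the IAO basis and charges are IAO charges, at B3LYP-D3(BJ)/def2-SVP. H5-O3 has covered 52% of the way to its product bond order at the transition state, and H5-C5 has covered 58% of the way to its product bond order. For the hydrogen's two bonds, along the path H5-C5 and H5-O3 change together. The bond to the nitro group is the next to look at: C7-N1 has covered 78% of the way to its product bond order at the transition state, and at the transition state, C7-N1 is further along than H5-O3.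

Where does this place the saddle point between reactant and product? The three forming and breaking bonds have made 62% of their change in bond order on average at the transition state, and the transition state is late.

Now the price of the climb. Unless something else is named, barriers are counted from the reactant at its lowest located minimum and given in electronic energy, in the gas phase, at ωB97M-V/def2-TZVP//B3LYP-D3(BJ)/def2-SVP. The calculation gives a 45.0 kcal/mol barrier in electronic energy above the reactant at its lowest located minimum at ωB97M-V/def2-TZVP//B3LYP-D3(BJ)/def2-SVP in the gas phase.

Does a continuum solvent model move that climb? At B3LYP-D3(BJ)/def2-SVP, in electronic energy, the SMD (solvation model based on density) continuum model of acetonitrile in place of the gas phase moves the barrier, counted from the reactant at its lowest located minimum, by 0.2 kcal/mol: the two values count as about the same.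

And where does the step end, with the alkene and nitrous acid apart? The step closes with a reaction energy that comes to 20.9 kcal/mol in electronic energy between the separate, relaxed molecules of the two sides at ωB97M-V/def2-TZVP//B3LYP-D3(BJ)/def2-SVP in the gas phase.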